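Make and break is where I start with `Cc1cc([N+](=O)[O-])c[n:6][c:1]1[N:3]=[N+:9]=[N-:2]>>Cc1cc([N+](=O)[O-])c[n:6]2[c:1]1[n:3][n:9][n:2]2`: N6-N2 has to be made, and the drawing marks no bond that has to be broken. C1-N3 gains double-bond character. The azide chain of N3, N9 and N2 hangs on C1, and C1 is bonded to the ring nitrogen N6, so joining N2 to N6 closes a ring. The product has a new five-membered ring sharing an edge with the old six-membered ring. The methyl group stands on the carbon next to C1, and the nitro group on the carbon across the ring from C1. As drawn, the reactant carries a formal plus on N9 and a formal minus on N2, and the product has neither.

As drawn, from left to right, this step is an azide-tetrazole ring closure.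

What I want from the calculation is plain. How high is the barrier to closing N6-N2, and how far apart do the levels land for the same structures? Where does the product sit against the reactant? The saddle point and the minima on both sides were optimised at B3LYP-D3(BJ)/def2-SVP, and each other level is a single point on those structures. The setting, unless another is named: electronic energy, B3LYP-D3(BJ)/def2-SVP, the gas phase, with a barrier measured from the reactant at its lowest located minimum.

For the ring closure, the calculation arrives at a barrier of 20.8 kcal/mol at B3LYP-D3(BJ)/def2-SVP in the gas phase, in electronic energy, above the reactant at its lowest located minimum. Taking the same structures on, the next figure is a barrier of 18.7 kcal/mol at B3LYP/6-31G(d)//B3LYP-D3(BJ)/def2-SVP in the gas phase, in electronic energy, above the reactant at its lowest located minimum. The remaining figure for this closure is a barrier of 22.2 kcal/mol at ωB97X-D/def2-SVP//B3LYP-D3(BJ)/def2-SVP in the gas phase, in electronic energy, above the reactant at its lowest located minimum.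

Now the far end of the path, with the product set against the starting azide. The structures as optimised have a reaction energy of 3.4 kcal/mol at B3LYP-D3(BJ)/def2-SVP in the gas phase, in electronic energy, between the reactant and the product, each at its lowest located minimum. Next comes a reaction energy of 0.7 kcal/mol at B3LYP/6-31G(d)//B3LYP-D3(BJ)/def2-SVP in the gas phase, in electronic energy, between the reactant and the product, each at its lowest located minimum. The last entry for the two ends is a reaction energy of -0.7 kcal/mol at ωB97X-D/def2-SVP//B3LYP-D3(BJ)/def2-SVP in the gas phase, in electronic energy, between the reactant and the product, each at its lowest located minimum.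

Back to the saddle point, and to the gap between each level and the one that supplied the structures. Going from B3LYP-D3(BJ)/def2-SVP to B3LYP/6-31G(d)//B3LYP-D3(BJ)/def2-SVP, in electronic energy in the gas phase, lowers the barrier, counted from the reactant at its lowest located minimum, by 2.1 kcal/mol. On the same reckoning, going from B3LYP-D3(BJ)/def2-SVP to ωB97X-D/def2-SVP//B3LYP-D3(BJ)/def2-SVP, in electronic energy in the gas phase, raises the barrier, counted from the reactant at its lowest located minimum, by 1.4 kcal/mol.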